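At the reactant end of the path the molecule stands as drawn on the left of this reaction: `C/[CH:3]=[CH:6]/[CH2:7][SiH2:5]c1ccccc1>>C[C@H:3]([CH:6]=[CH2:7])[SiH2:5]c1ccccc1`. On that side Si5 carries a phenyl ring, two hydrogens and the methylene carbon C7. C7 is joined to C6, and C6 is joined by a double bond to C3, which bears a methyl group and one hydrogen. On the right of the arrow Si5 is bonded to C3, C3 is a stereocentre as drawn, and C6 and C7 form a terminal vinyl group. As drawn, from left to right, this step is a 1,3-silyl shift of an allylsilane.

C3, C6 and C7 are three carbons in a row on both sides of the arrow, and Si5 stands at one end of that row on the left and at the other end on the right. Si5 has four neighbours on either side: the phenyl ring, two hydrogens and one carbon of the chain. C6 carries one hydrogen on both sides, and C7 two. Si5-C7 breaks and Si5-C3 forms. In the chain, C6-C3 drops to a single bond and C7-C6 rises to a double bond. The phenyl ring and the two hydrogens on Si5 stay in place as drawn, as does the methyl group on C3.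

Energies and distances lie outside what a drawing can give, and a discussion of this step takes them from the calculation. Unless something else is named, an energy here is an electronic energy at B3LYP-D3(BJ)/def2-SVP in the gas phase, and a barrier is counted from the minimum at the reactant end of the path. By bond order is meant the Wiberg bond order in the IAO basis, by charge the IAO charge.

The atoms to look at are Si5, C3 and C7. In the calculation, at 2% of the stretch of the path in which the bonds change the electronic energy at B3LYP-D3(BJ)/def2-SVP in the gas phase is 26.8 kcal/mol above the minimum at the reactant end of the path, with Si5-C3 at 2.79 Å (bond order 0.04), Si5-C7 at 1.93 Å (0.79).

With Si5 passing from C7 to C3, where does the transition state lie? The transition state comes at 52% of the stretch of the path in which the bonds change. Judged by how far the bond changes have come at the transition state, 51% on average (under 40% early, over 60% late), the transition state is central; the per cent of the stretch says where it lies on the way, which is another measure.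

How high is the barrier for carrying Si5 from C7 to C3? The climb comes out as a barrier in electronic energy above the minimum at the reactant end of the path at B3LYP-D3(BJ)/def2-SVP in the gas phase that comes to 48.2 kcal/mol. Beside it stands a barrier in electronic energy above the minimum at the reactant end of the path at ωB97M-V/def2-TZVP//B3LYP-D3(BJ)/def2-SVP in the gas phase that comes to 45.7 kcal/mol. The path has a single stage.

The bonds to look at again are Si5-C3 and Si5-C7. Then, at 75% of the stretch of the path in which the bonds change the electronic energy at B3LYP-D3(BJ)/def2-SVP in the gas phase is 39.5 kcal/mol above the minimum at the reactant end of the path, with Si5-C3 at 2.08 Å (bond order 0.60), Si5-C7 at 2.59 Å (0.09).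

At 75% of that stretch the path is not yet at its end: the energy there lies 36.2 kcal/mol above the minimum at the product end of the path. The step carries a reaction energy of 3.3 kcal/mol in electronic energy between the minima at the two ends of the path at B3LYP-D3(BJ)/def2-SVP in the gas phase.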